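`C[C:8]1=[C:1](Br)[C@@H:3]2[O:7][C:10](=O)[C@@:11]1(Cl)[CH:9]=[CH:2]2>>O=[C:10]=[O:7].C[c:8]1[c:11](Cl)[cH:9][cH:2][cH:3][c:1]1Br`

`C[C:8]1=[C:1](Br)[C@@H:3]2[O:7][C:10](=O)[C@@:11]1(C(F)(F)F)[CH:9]=[CH:2]2>>O=[C:10]=[O:7].C[c:8]1[c:11](C(F)(F)F)[cH:9][cH:2][cH:3][c:1]1Br`

Each of the two reactions drawn here, read from left to right, is a retro-Diels-Alder loss of carbon dioxide from the bicyclic adduct of a 2-pyrone and an alkyne.

In the chloro member and the trifluoromethyl member alike, the reactant has the same bicyclic lactone skeleton. Its two bridgeheads are C3, which carries a hydrogen, and C11. Three bridges of two atoms each join them. The lactone bridge runs from C3 through O7 and C10 to C11, and C10 also carries a carbonyl oxygen. The second bridge holds the double bond between C1 and C8, with bromine on C1, next to C3, and a methyl group on C8, next to C11. The third bridge holds the double bond between C2 and C9, and each of these two atoms carries a hydrogen. In both reactions, C11-C10 and C3-O7 break in the same step, and no new bond forms between separate fragments. O7 and C10 stay joined, and O7-C10 rises to a double bond as the lactone bridge leaves as carbon dioxide. The one group that differs stands on C11: a chlorine atom in the chloro member, and a trifluoromethyl group, attached through its carbon, in the trifluoromethyl member. It therefore sits directly on a bridgehead at which a breaking bond ends. The products are carbon dioxide and a benzene ring of six carbons. On that ring, C1, C8 and C11 are adjacent, with the methyl group on C8 between the bromine on C1 and the varied group on C11; C9, C2 and C3 each carry a hydrogen.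

The geometries come from B3LYP-D3(BJ)/def2-SVP for both levels; two barriers that lie 1.0 kcal/mol or less apart count as too close to call; both members' barriers are counted from the reactant at its lowest located minimum; the barriers are given in electronic energy, in the gas phase.

At B3LYP/def2-SVP, the chloro member has a barrier of 14.9 kcal/mol and the trifluoromethyl member one of 16.1 kcal/mol, a gap of 1.2 kcal/mol with the chloro member as the lower.

At B3LYP-D3(BJ)/def2-SVP one finds a barrier of 14.6 kcal/mol for the chloro member and of 15.9 kcal/mol for the trifluoromethyl member: the chloro member has the lower barrier, by 1.3 kcal/mol.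

The change from B3LYP/def2-SVP to B3LYP-D3(BJ)/def2-SVP moves the chloro member's barrier by -0.3 kcal/mol and the trifluoromethyl member's by -0.2 kcal/mol: the gap (the trifluoromethyl member's barrier less the chloro member's) goes from +1.2 kcal/mol to +1.3 kcal/mol and so moves by 0.1 kcal/mol.

With 329 pairs of 247 reactions of this class counted, a barrier's move has a median size of 0.3 kcal/mol, a gap's move one of 0.1 kcal/mol, and eight of ten gaps move by no more than 0.3 kcal/mol; the order that is called at B3LYP/def2-SVP, in 126 pairs, stands at B3LYP-D3(BJ)/def2-SVP in 116, is turned round in none and is too close to call in 10; the class's count takes in this pair too.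

For a further pair of this class, carry the gap over from B3LYP/def2-SVP to B3LYP-D3(BJ)/def2-SVP unchanged and allow 0.3 kcal/mol, which covers eight cases of ten; a single barrier is another matter: its median move, 0.3 kcal/mol, is at least twice the gap's, 0.1 kcal/mol; how true either level is lies outside these numbers.

With 0.1 kcal/mol, the move of this pair's gap lies within the allowance of 0.3 kcal/mol; the chloro member has the lower barrier at B3LYP/def2-SVP and at B3LYP-D3(BJ)/def2-SVP alike: the order holds.

How often such an estimate holds was counted on some computed cases of the class; for further cases it may hold less often.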